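What do the reacting atoms of these two molecules carry, and which bonds change between the two sides?

Begin with the groups on the reacting atoms of `CO[c:6]1oc(=O)[cH:9][cH:1][cH:5]1.CS[C:3]#[CH:7]>>CO[C@@:6]12OC(=O)[C@@H:9]([CH:1]=[CH:5]1)[CH:7]=[C:3]2SC`. As drawn, from left to right, this step is a Diels-Alder reaction of a 2-pyrone with an alkyne.

The left-hand molecule is a pyrone, a six-membered ring that holds one oxygen atom and a carbonyl carbon side by side. Its C6 bears a methoxy group and is bonded to that ring oxygen; its C9 bears a hydrogen and is bonded to the carbonyl carbon. The partner is an alkyne whose C3 bears a methylthio group and whose C7 bears a hydrogen. Two new bonds stand on the product side: C9-C7 and C6-C3. No bond is gone outright, and no atom leaves. In the pyrone as drawn, C5-C6 and C9-C1 are double bonds; each drops to a single bond, and C1-C5 rises to a double bond. The triple bond C7-C3 is a double bond in the product. That product is a bridged bicycle with C6 and C9 as its bridgeheads, joined by three two-atom bridges: the ring oxygen with the carbonyl carbon, C5 with C1, and C3 with C7.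

A reaction energy is the difference between the separate, relaxed molecules of the two sides; the energies are electronic, in the gas phase; the two levels differ in how the energy is computed, not in the structures: the geometries are those of B3LYP-D3(BJ)/def2-SVP. This step's reaction energy reads -33.5 kcal/mol at B3LYP-D3(BJ)/def2-SVP and -36.6 kcal/mol at ωB97M-V/def2-TZVP; that is a shift of -3.1 kcal/mol. Within the class, over 389 counted steps, the same change of level shifts the reaction energy by -2.1 kcal/mol in the median, by -3.2 kcal/mol to -1.2 kcal/mol in eight of ten; this step is among those counted and lies inside that span. As to a further step of the class, take 2.1 kcal/mol off the value at B3LYP-D3(BJ)/def2-SVP, and the result estimates that step's reaction energy at ωB97M-V/def2-TZVP; 1.1 kcal/mol is the margin, as far as that span reaches from the median; the margin is on the shift between the two levels alone, not on how accurate either level is. This step by the rule: -33.5 kcal/mol less 2.1 kcal/mol comes to -35.6 kcal/mol; the calculation at ωB97M-V/def2-TZVP has -36.6 kcal/mol, a gap of 1.0 kcal/mol, inside the margin.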